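Which barrier is lower on the way from this bromoketene and this aldehyde, the one to the cis lactone or the one to the trans lactone?

Good question, and we can start with what is drawn, before any calculation. One molecule is `O=[C:7]=[CH:6]Br`. Its C6 carries a bromine and a hydrogen and is doubly bonded to C7, and C7 is doubly bonded to an oxygen of its own. The other molecule is `N#Cc1cccc([CH:5]=[O:8])c1`. Its C5 is the aldehyde carbon, doubly bonded to O8 and attached directly to a benzene ring, and that ring has a cyano group in the meta position.

Now put them together: `O=[C:7]=[CH:6]Br.N#Cc1cccc([CH:5]=[O:8])c1>>N#Cc1cccc([C@@H:5]2[C@H:6](Br)[C:7](=O)[O:8]2)c1`. C6-C5 forms and C7-O8 forms. C6-C7 drops to a single bond, and C5-O8 drops to a single bond. Each product is drawn with a four-membered ring, with the aryl group and the bromine on neighbouring ring carbons.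

So where is the fork? The two paths make the same bonds and go by different names. The cis lactone path ends at `N#Cc1cccc([C@H:5]2[O:8][C:7](=O)[C@H:6]2Br)c1`, and the trans lactone path ends at `N#Cc1cccc([C@H:5]2[O:8][C:7](=O)[C@@H:6]2Br)c1`. These two differ in the arrangement at C5 and C6.

What would one look for from the structures alone? A blind forecast is useful here. The forecaster reasoned that the effects of the cyano group and the bromine would be common to both paths. The forecaster argued that the placing of the aryl group would make the difference. The forecaster pictured the aryl group on the way to the cis lactone pointing inward over the ketene and making weak attractive contacts with the bromine. It thought that the trans path would lack those contacts. The forecaster expected that the cis lactone path would have the lower barrier. It also guessed a size for the gap between the two barriers.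

Barriers are counted from the separated molecules; unless something else is named they are given in electronic energy, in the gas phase, at ωB97M-V/def2-TZVP//B3LYP-D3(BJ)/def2-SVP. Now the two barriers. The blind forecast that the cis lactone path would have the lower barrier does not hold: the barrier in electronic energy above the separated molecules at ωB97M-V/def2-TZVP//B3LYP-D3(BJ)/def2-SVP in the gas phase on the trans lactone path, 18.6 kcal/mol, is lower than that on the cis lactone path, 20.4 kcal/mol. The size of the gap comes next: the blind forecast of 1.8 kcal/mol for the gap by which the cis lactone path would lie below the other, both barriers taken in electronic energy above the separated molecules at ωB97M-V/def2-TZVP//B3LYP-D3(BJ)/def2-SVP in the gas phase, came out 3.6 kcal/mol too large. The trans lactone path is favoured over the cis lactone path, of the paths computed, and the barrier in electronic energy above the separated molecules at ωB97M-V/def2-TZVP//B3LYP-D3(BJ)/def2-SVP in the gas phase of the trans lactone path lies 1.8 kcal/mol below that of the cis lactone path.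

Let us now look inside the two transition states. The bond orders are of Wiberg's kind, in the IAO basis, at B3LYP-D3(BJ)/def2-SVP. Start with what the paths share: the transition state is early in both paths. Alongside that, the two paths are about the same in the mean share of their change in bond order that the two forming bonds have made and the share of its change in bond order that C6-C5 has made, all at the transition state.

Now give your attention to what differs. Take each path in turn. At the transition state of the cis lactone path, C6-C5 is less advanced than C7-O8, and at the transition state of the trans lactone path, C6-C5 is less advanced than C7-O8. Look then at the bond from the aldehyde oxygen to the central ketene carbon: the share of its change in bond order that C7-O8 has made at the transition state of the cis lactone path, 47%, is smaller than that at the transition state of the trans lactone path, 54%. One further measure of these two structures: the synchronicity at the transition state of the cis lactone path, 0.66, is larger than that at the transition state of the trans lactone path, 0.59.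

Turn finally to the two products: the reaction energy in electronic energy between the separate, relaxed molecules of the two sides at ωB97M-V/def2-TZVP//B3LYP-D3(BJ)/def2-SVP in the gas phase on the cis lactone path, -33.2 kcal/mol, and that on the trans lactone path, -33.3 kcal/mol, are about the same. Set beside all this, one last pair of barriers: the barrier in electronic energy above the separated molecules at B3LYP-D3(BJ)/def2-SVP in the gas phase on the trans lactone path, 11.9 kcal/mol, is lower than that on the cis lactone path, 14.5 kcal/mol.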